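The bonds to be made and broken stand in the reaction `C[C:6]([CH3:8])=[C:4](C#N)[CH:1]=[O:3]>>C[C:6](=[CH2:8])/[C:4](C#N)=[CH:1]\[OH:3]`: H8-O3 forms and H8-C8 breaks. As drawn, from left to right, this step is a [1,5] sigmatropic shift of hydrogen from a methyl group, cis to the carbonyl group, to the oxygen of an enone or enal, giving a dienol. The reactant is an enal with a tetrasubstituted carbon-carbon double bond, C6-C4. C6 carries two methyl groups, and C8 is the carbon of the one that bears H8. C4 carries the cyano group and the formyl carbon C1, which bears one hydrogen and the carbonyl oxygen O3. The chain C8, C6, C4, C1, O3 links the carbon that gives up H8 to the oxygen that takes it. Along this chain, C8-C6 rises to a double bond, C6-C4 drops to a single bond, C4-C1 rises to a double bond and C1-O3 drops to a single bond. In the dienol, C8 is a terminal methylene carbon, and O3 is a hydroxyl oxygen bearing the former H8, cis to C6 across C4-C1. Harmonic frequencies, geometries and energies all come from B3LYP-D3(BJ)/def2-SVP, gas phase; both barriers are heights above the reactant at its lowest located minimum; throughout this class one molecule passes through the saddle point. At absolute zero the vibrations still hold energy, the zero-point energy; its change up to the saddle point corrects the electronic barrier. For this step the calculation gives 25.9 kcal/mol in electronic energy and 23.4 kcal/mol with zero-point energy: its correction is -2.5 kcal/mol. Four in five of 225 counted steps of the class show a correction from -2.8 kcal/mol to -2.5 kcal/mol, median -2.6 kcal/mol; this step's correction lies at the upper end of that range. To estimate a further step of this class, take 2.6 kcal/mol off its electronic barrier and expect to be within 0.2 kcal/mol, as for at least four in five counted steps. For this step the median correction gives 23.3 kcal/mol, the computed barrier 23.4 kcal/mol: a gap of 0.1 kcal/mol, inside the margin.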